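Let us read the changing bonds straight off the drawing: `Cl[C:3]([CH:6]=[CH2:1])=[CH2:2].c1csc([CH:7]=[O:9])c1>>Cl[C:3]1=[CH:6][CH2:1][C@H:7](c2cccs2)[O:9][CH2:2]1`. A chlorine-bearing diene meets the aldehyde group of a thiophene carbaldehyde, and a six-membered ring containing oxygen closes. Two bonds form, C1-C7 and C2-O9. To fix our names, partner A is `[CH2:1]=[CH:6][C:3](=[CH2:2])Cl`, which bears C1, C2, C3 and C6, and partner B is `[O:9]=[CH:7]c1cccs1`, which bears C7 and O9. In the calculation, at the reactant end of the path the two partners lie side by side in one complex.

Reactant end of the path, transition state, product end: in that order, the labelled atoms' IAO charges, at B3LYP-D3(BJ)/def2-SVP, in e: C1 -0.27, -0.30, -0.25; C6 -0.13, -0.11, -0.16; C3 0.02, -0.04, -0.03; C2 -0.30, -0.12, -0.04; C7 0.24, 0.13, 0.10; O9 -0.40, -0.40, -0.39.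

C7 is the aldehyde carbon, bonded to the thiophene ring and to the oxygen O9, and the largest shift toward negative charge among the labelled atoms on the way to the transition state is C7's: 0.11 e. C2 is the methylene end of the diene next to the chlorine-bearing carbon, the end that meets the oxygen, and on the way to the transition state C2 has become more positive by 0.18 e: the largest such shift among the labelled atoms.

Bond by bond, the Wiberg order (IAO basis, at B3LYP-D3(BJ)/def2-SVP) at the reactant end of the path, the transition state, the product end: C1-C7 0.00, 0.40, 0.98; C2-O9 0.00, 0.46, 0.97; C6-C3 1.08, 1.40, 1.86; C1-C6 1.91, 1.45, 1.02; C3-C2 1.86, 1.37, 1.00; C7-O9 1.83, 1.39, 0.95.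

A synchronicity of 1 would mean that the bonds that form or break (C1-C7 and C2-O9) have all gone through the same share of their change in bond order at the transition state; it is 0.93, and the bonds that only change their order are not counted in it.

We keep the diene carbons and the aldehyde group apart on the board and look at the reshaping of each partner: to reach its shape at the transition state partner A needs 27.9 kcal/mol of electronic energy and partner B 12.1 kcal/mol at B3LYP-D3(BJ)/def2-SVP in the gas phase: the larger part of the distortion is partner A's. Against that cost, across the bonds C1-C7 and C2-O9, the calculation finds an electronic interaction energy of -15.4 kcal/mol between the two distorted partners at the transition state at B3LYP-D3(BJ)/def2-SVP in the gas phase.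

Added up over the changing bonds that end at one atom, the Wiberg orders at the reactant end of the path, at the transition state and at the product end come to: C7 (C1-C7 and C7-O9): 1.83, 1.79, 1.93, at the transition state neither lowest nor highest by as much as 0.10; C2 (C2-O9 and C3-C2): 1.86, 1.83, 1.97, at the transition state neither lowest nor highest by as much as 0.10.

For the exo ring of six reacting atoms at the transition state we write down a barrier in electronic energy above the separated molecules at ωB97M-V/def2-TZVP//B3LYP-D3(BJ)/def2-SVP in the gas phase that comes to 30.1 kcal/mol.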